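`C[C:1]([CH3:8])=[CH:6][N-:9][N+:10]#[C:4]c1cccc(Cl)c1`

Which bonds have to be made and broken? Look for them, H8-C4 and H8-C8, where H8 is a hydrogen that starts on C8, by the labels of their carbons in the reaction as drawn: `C[C:1]([CH3:8])=[CH:6][N-:9][N+:10]#[C:4]c1cccc(Cl)c1>>C[C:1](=[CH2:8])/[CH:6]=[N:9]\[N:10]=[CH:4]\c1cccc(Cl)c1`.

The step drawn here, read from left to right, is a [1,6] shift of hydrogen from a methyl group, cis to the dipole on the far carbon of the vinyl group, to the nitrile carbon of an N-vinyl nitrile imine, giving an azine. This shift is one of two rival steps of this nitrile imine, and this calculation does not show it to beat the other, ring closure to a 4H-pyrazole.

What is the reactant? C8 is one of two methyl carbons on C1, and C1 is double-bonded to C6, which carries one hydrogen. Bonded to C6 stands N9 with the formal negative charge, then comes N10 with the formal positive charge, and N10 is triple-bonded to C4, which carries the meta-chlorophenyl group. Now take the hydrogen: H8-C8 breaks and H8-C4 forms, as H8 passes from C8 to C4. What happens to the bonds that lie between those two carbons? C8-C1 rises to a double bond, C1-C6 drops to a single bond, C6-N9 rises to a double bond, and the triple bond N10-C4 becomes a double bond. What do you have in the product? C8 is a methylene end on C1, which keeps the other methyl group, C4 carries the former H8 beside the meta-chlorophenyl group, and neither N9 nor N10 bears a formal charge.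

The barriers told here are electronic energies, all at B3LYP-D3(BJ)/def2-SVP; a solvent model enters by single points alone, on the geometries optimised in the gas phase; each barrier stands above the reactant at its lowest located minimum. The barrier of this step is 25.0 kcal/mol in the gas phase, 24.6 kcal/mol in a conductor-like polarizable continuum model of toluene; that makes a shift of -0.4 kcal/mol. Across the 99 steps counted in this class, the shifts centre on a median of -0.3 kcal/mol, with eight of ten inside -0.5 kcal/mol to -0.1 kcal/mol; this step is not one of the counted; it lies within that span. With a further step of the class in view, the estimate of the barrier in the conductor-like model of toluene is the value in the gas phase less 0.3 kcal/mol, in most cases within 0.2 kcal/mol, the farthest that the span runs from its median; the margin tells how well the one medium's barrier can stand in for the other's, nothing on the continuum model's accuracy; with 0.2 kcal/mol of margin on 0.3 kcal/mol, eight cases of ten share the sign of the shift, while its size runs from -0.5 kcal/mol to -0.1 kcal/mol: which way is settled, how far is not. Taking this step as the case, 25.0 kcal/mol less 0.3 kcal/mol is 24.7 kcal/mol, while the conductor-like model of toluene gives 24.6 kcal/mol, a distance of 0.1 kcal/mol, inside the margin; the barrier in the gas phase, left as it is, lies 0.4 kcal/mol from the value computed in the conductor-like model of toluene.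

How often such an estimate holds was counted on some computed cases of the class; for further cases it may hold less often.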